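`C[C:9](O)=[O:7].C/[CH:8]=[CH:1]/O`

Two new bonds have to be made in this reaction, C9-C1 and O7-C8. The partners are the acid `CC(=O)O`, written with labels as `C[C:9](O)=[O:7]`, and the enol `C/C=C/O`, written with labels as `C/[CH:8]=[CH:1]/O`. In the acid, C9 is the carbonyl carbon; it carries a methyl group, a hydroxyl group and the doubly bonded oxygen O7. In the enol, C1 bears the hydroxyl group and C8 bears the methyl group, and a double bond joins these two carbons. The product `C[CH:8]1[O:7][C:9](C)(O)[CH:1]1O` is a ring of three carbons and one oxygen. Going round it, C9 is bonded to O7, O7 to C8, C8 to C1, and C1 back to C9. The drawn structures also show what happens to the two double bonds. C9-O7 drops to a single bond, and C1-C8 drops to a single bond as well. No bond is broken outright, and every substituent stays on the atom that carried it at the start. At the transition state the reacting atoms form a ring of four atoms, C9, O7, C8 and C1.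

Several things are open. Does the path run through one stage or through several? Where on it does the transition state lie? How long are the two new bonds there, and how high is the energy? Where does each of the new bonds reach the midpoint of its change?

Two conventions are needed before the path can be followed. For the energies, barriers are counted from the complex of the two partners; unless something else is named they are given in electronic energy, in the gas phase, at B3LYP-D3(BJ)/def2-SVP. For the bonding, bond orders are Wiberg bond orders in the IAO basis.

On the course of the reaction, the path has a single stage. As for the location of the saddle point, the transition state comes at 33% of the stretch of the path in which the bonds change, and judged by how far the bond changes have come, the transition state is early. The things to look at in the molecule at this place are the two contacts across the ring of reacting atoms: 33% into the stretch of the path in which the bonds change, the electronic energy at B3LYP-D3(BJ)/def2-SVP in the gas phase stands at 73.6 kcal/mol above the complex of the two partners; C9-C1 is 2.00 Å long (bond order 0.39), O7-C8 is 1.98 Å long (0.31). The climb to this point is, in the calculation, a 73.6 kcal/mol barrier in electronic energy above the complex of the two partners at B3LYP-D3(BJ)/def2-SVP in the gas phase. A single-point energy on the same geometry yields a 70.6 kcal/mol barrier in electronic energy above the complex of the two partners at ωB97M-V/def2-TZVP//B3LYP-D3(BJ)/def2-SVP in the gas phase.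

Beyond the saddle point the question is where each new bond passes the midpoint of its change. According to the computed bond orders, C9-C1 reaches half of its change at 37% of the stretch of the path in which the bonds change, and O7-C8 reaches half of its change at 42% of that stretch.

What remains is the product end of the path, where the same two distances and the energy are to be read once again: 97% into the stretch of the path in which the bonds change, the electronic energy at B3LYP-D3(BJ)/def2-SVP in the gas phase stands at 29.2 kcal/mol above the complex of the two partners; C9-C1 is 1.63 Å long (bond order 0.89), O7-C8 is 1.60 Å long (0.87).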